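The bonds to be made and broken are read from the reaction as drawn: `FC(F)[C:8]#[N+:7][S-:5].FC(F)(F)/[N:1]=[CH:2]/c1ccccc1>>FC(F)[C:8]1=[N:7][S:5][C@@H:2](c2ccccc2)[N:1]1C(F)(F)F`. As drawn, from left to right, this step is a 1,3-dipolar cycloaddition of a nitrile sulfide to an imine. Two new bonds appear on the product side, C8-N1 and S5-C2, and no pair of atoms bonded on the reactant side is parted. C8-N1 joins the nitrile carbon to the imine nitrogen, and S5-C2 joins the terminal sulfur to the imine carbon. C8-N7, a triple bond in the nitrile sulfide, is drawn as a double bond in the product, and N1-C2 drops to a single bond. The nitrile sulfide is a chain of three atoms, C8, N7 and S5, with a formal positive charge on N7 and a formal negative charge on S5; C8 carries a difluoromethyl group. In the imine, N1 carries a trifluoromethyl group, and C2 carries a phenyl group and one hydrogen, with the trifluoromethyl and phenyl groups drawn on opposite sides of the double bond. The product is a single neutral molecule built on a five-membered ring of one sulfur, two nitrogens and two carbons. The formal charges of N7 and S5 have no counterpart in it. In the ring, C2 bears four different substituents, namely S5, N1, the phenyl group and hydrogen, and it is drawn with one defined configuration. Electronic energies in the gas phase are used throughout; a reaction energy is the difference between the separate, relaxed molecules of the two sides; both levels are run on one set of geometries, from B3LYP-D3(BJ)/def2-SVP. The reaction energy of this step is -40.6 kcal/mol at M06-2X/def2-TZVP, -45.8 kcal/mol at ωB97M-V/def2-TZVP: a shift of -5.2 kcal/mol. Within the class, over 69 counted steps, the median shift is -4.5 kcal/mol, with eight of ten between -5.3 kcal/mol and -3.7 kcal/mol; this step, one of those counted, lies inside that span. On a further step of the class, the estimate of the reaction energy at ωB97M-V/def2-TZVP is the value at M06-2X/def2-TZVP less 4.5 kcal/mol, allowing 0.8 kcal/mol, that span's farthest reach from its median; it is the shift's spread that the margin measures: how near either level comes to the true value is another matter. This step by the rule: -40.6 kcal/mol less 4.5 kcal/mol comes to -45.1 kcal/mol; the value computed at ωB97M-V/def2-TZVP is -45.8 kcal/mol; the difference, 0.7 kcal/mol, is inside the margin.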